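We begin with the ring of atoms in which the bonds change, and for that we put the whole step on the board: `C[CH:8]=[N+:1]=[N-:6].CC(C)(C)O[C:3](C)=[CH2:9]>>CC(C)(C)O[C@:3]1(C)[N:6]=[N:1][C@H:8](C)[CH2:9]1`. At the saddle point the reacting atoms C8, N1, N6, C3 and C9 form a ring of five atoms. Let us read the labels on the left side. In one molecule, C8 carries a methyl group and a hydrogen and is joined to N1, and N1 is joined to the terminal nitrogen N6. N1 bears the formal plus charge and N6 the formal minus charge. In the other molecule, C3 carries a methyl group and the oxygen of the tert-butoxy group, and it is doubly bonded to the methylene carbon C9.

On the right side, two bonds form, C8-C9 and N6-C3. C8-N1 drops to a single bond, and C9-C3 drops to a single bond. N1-N6 is drawn double on both sides, and the product carries no formal charges. The step drawn here, read from left to right, is a 1,3-dipolar cycloaddition of a diazo compound to an alkene.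

What is open for us at this board? How high is the barrier, what energy lies between the two sides of the arrow, and how much do those numbers differ from level to level?

We have one set of structures to work with: the saddle point and the minima on both sides are optimised at B3LYP-D3(BJ)/def2-SVP in the gas phase. Every other level we take up is a single point on those structures. Unless something else is named, an energy here is an electronic energy at B3LYP-D3(BJ)/def2-SVP in the gas phase and a barrier is counted from the separated molecules.

We start at the level that produced the structures. The calculation gives this step a 16.3 kcal/mol barrier in electronic energy above the separated molecules at B3LYP-D3(BJ)/def2-SVP in the gas phase. Across the arrow, the step has a -33.5 kcal/mol reaction energy in electronic energy between the separate, relaxed molecules of the two sides at B3LYP-D3(BJ)/def2-SVP in the gas phase.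

Our next level has the same functional and another basis set. What barrier comes with it? Here the step has a 14.9 kcal/mol barrier in electronic energy above the separated molecules at B3LYP-D3(BJ)/6-31G(d)//B3LYP-D3(BJ)/def2-SVP in the gas phase. In electronic energy in the gas phase, the change from B3LYP-D3(BJ)/def2-SVP to B3LYP-D3(BJ)/6-31G(d)//B3LYP-D3(BJ)/def2-SVP lowers the barrier, counted from the separated molecules, by 1.4 kcal/mol. Across the arrow, this single point yields a -37.1 kcal/mol reaction energy in electronic energy between the separate, relaxed molecules of the two sides at B3LYP-D3(BJ)/6-31G(d)//B3LYP-D3(BJ)/def2-SVP in the gas phase.

Our third level has another functional and another basis set. What do we find for the same two questions? For the saddle point, this single point yields a 22.6 kcal/mol barrier in electronic energy above the separated molecules at ωB97X-D/def2-TZVP//B3LYP-D3(BJ)/def2-SVP in the gas phase. In electronic energy in the gas phase, the change from B3LYP-D3(BJ)/def2-SVP to ωB97X-D/def2-TZVP//B3LYP-D3(BJ)/def2-SVP raises the barrier, counted from the separated molecules, by 6.3 kcal/mol. Across the arrow, we write down a -36.1 kcal/mol reaction energy in electronic energy between the separate, relaxed molecules of the two sides at ωB97X-D/def2-TZVP//B3LYP-D3(BJ)/def2-SVP in the gas phase.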